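I begin with the drawing: `COc1cc(c(c(c1)CS(=O)(c1ccccc1)=O)[C@@]([O-:4])([NH2+:3]CCC)OC)O.c1c[c:2](=[O:7])[nH:5]cc1>>c1cccc(c1)S(Cc1c([C@@]([NH:3]CCC)(OC)[OH:4])c(cc(OC)c1)O)(=O)=O.c1ccc[n:5][c:2]1[OH:7]`. The forecaster pictured the pyridone as a shuttle with two ends. It reasoned that N5 would give H5 to O4 while O7 would take H3 from N3.

I read the structures for myself before going on. In the substrate, N3 carries a formal plus charge and O4 a formal minus charge. Both sit on one carbon, which also bears a methoxy group and the aryl ring. That ring carries a hydroxyl, a methoxy group and a phenylsulfonylmethyl group. In the pyridone, N5 bears H5 and C2 bears O7 as a carbonyl oxygen. Four bonds are on my list. O4-H5 forms and H3-O7 forms. N3-H3 breaks and N5-H5 breaks. In the products, N3 and O4 are neutral, O4 bears the former H5, and O7 is a hydroxyl oxygen with the former H3.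

Now the height. The forecaster argued that separated charges on atoms bonded to the same carbon would be very costly in the gas phase. It reasoned that removing them should be strongly downhill. The small cost of the tautomer change should come off that gain. The forecaster concluded that so exergonic a step should have a low barrier. It expected the main cost to be the stretching of the two donor bonds.

Now the shape. The forecaster judged O4 to be by far the strongest base present. It reasoned that O4 should pull H5 off N5 first. The N5-H5 bond should be noticeably stretched at the transition state. The forecaster thought that O7 would be a weak base until the ring had lost H5. H3 should stay closer to N3, with a short but unformed contact to O7.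

I turn to the calculation. The step is a proton relay via 2-pyridone which converts a zwitterionic tetrahedral adduct into the neutral one. OrbMol v2 (a neural network potential) gave structures and energies. The measure is gas-phase free energy (298 K, 1 atm, Grimme's treatment of low modes), from the minimum on the reactant side; in that minimum the molecules form one complex.

How high is the step? The computation gives a barrier of 2.2 kcal/mol. The blind forecast of 3.0 kcal/mol for the barrier ended up 0.8 kcal/mol too high. I note the balance of the step too, with a reaction energy that comes to -0.6 kcal/mol between the minima at either end, where the products stay together as one complex. At this level, and between these minima, the step is less downhill than the forecaster expected. A single arrangement and conformer of the partners was followed, and a lower one is not ruled out.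

I take H5 next. The optimised structures have N5-H5 at 1.05 Å at the reactant end, and then N5-H5 measuring 1.35 Å in the transition state. The forecast of 1.20 Å for N5-H5 turned out 0.15 Å too short. On the far side of H5 stands O4. The saddle point shows O4-H5 measuring 1.15 Å in the transition structure, against O4-H5 measuring 0.99 Å at the path's product end.

I want bond orders as well. Wiberg bond orders were computed with GFN2-xTB. Around H5 I find an N5-H5 bond order of 0.36 at the saddle and an O4-H5 bond order of 0.51. Around H3 I find an N3-H3 bond order of 0.70 and an H3-O7 bond order of 0.18. At O7 there is also an O7-C2 bond order of 1.39.

Last comes H3 itself. On the N3 side I read N3-H3 measuring 1.04 Å at the start of the path, and then N3-H3 measuring 1.10 Å at the saddle. I set the two departing protons side by side: N5-H5 at the transition state, 1.35 Å, is longer than N3-H3, 1.10 Å. On the O7 side the product has H3-O7 of length 1.00 Å at the path's product end. The saddle point has H3-O7 measuring 1.50 Å at the saddle. The forecast of 1.45 Å for H3-O7 turned out 0.05 Å too short. The potential mimics ωB97M-V/def2-TZVPD. The energy of the saddle point was lowered by three tenths of a kcal/mol, a shift fitted to DFT on like steps.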